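`CC(C)[C@@H]1[C@@H]([N+](=O)[O-])[C@H:8]2[CH:2]=[CH:9][C@@H:3]1[C:7](=O)[O:5]2`

The reactant is built on a six-membered carbocycle that carries an isopropyl group and, on the neighbouring ring carbon, a nitro group. An ester group links two carbons of this ring, C3 and C8. C3 stands next to the carbon with the isopropyl group and bears the carbonyl carbon C7. C8 stands next to the carbon with the nitro group and bears the ester oxygen O5, which is joined to C7. Between C3 and C8 lie C2 and C9, which share the only carbon-carbon double bond of the reactant. The reaction in question is `CC(C)[C@@H]1[C@@H]([N+](=O)[O-])[C@H:8]2[CH:2]=[CH:9][C@@H:3]1[C:7](=O)[O:5]2>>O=[C:7]=[O:5].CC(C)[C@@H]1[C@@H]([N+](=O)[O-])[CH:8]=[CH:2][CH:9]=[CH:3]1`. As drawn, from left to right, this step is a retro-Diels-Alder loss of carbon dioxide from the bicyclic adduct of a 2-pyrone and an alkene.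

Two bonds break, C3-C7 and C8-O5. C3-C9 and C2-C8 each rise to a double bond, C9-C2 drops to a single bond, and O5-C7 rises to a double bond in the departing molecule. The carbocycle stays behind with its isopropyl and nitro groups and two carbon-carbon double bonds.

How high is the saddle point of this step, and how far does that number differ from level to level? The saddle point and the minima on both sides were optimised at B3LYP-D3(BJ)/def2-SVP, and every other level here is a single point on those geometries. Unless something else is named, an energy here is an electronic energy at B3LYP-D3(BJ)/def2-SVP in the gas phase, and a barrier is counted from the reactant at its lowest located minimum.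

The shifts come first. To begin with, going from B3LYP-D3(BJ)/def2-SVP to ωB97X-D/def2-SVP//B3LYP-D3(BJ)/def2-SVP, in electronic energy in the gas phase, raises the barrier, counted from the reactant at its lowest located minimum, by 7.6 kcal/mol. Next, going from B3LYP-D3(BJ)/def2-SVP to ωB97X-D/def2-TZVP//B3LYP-D3(BJ)/def2-SVP, in electronic energy in the gas phase, raises the barrier, counted from the reactant at its lowest located minimum, by 4.8 kcal/mol. Turning to the remaining level, going from B3LYP-D3(BJ)/def2-SVP to ωB97M-V/def2-TZVP//B3LYP-D3(BJ)/def2-SVP, in electronic energy in the gas phase, raises the barrier, counted from the reactant at its lowest located minimum, by 7.1 kcal/mol.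

Now the barriers themselves. The calculation assigns the step a barrier of 32.3 kcal/mol in electronic energy above the reactant at its lowest located minimum at B3LYP-D3(BJ)/def2-SVP in the gas phase. Next comes a barrier of 39.9 kcal/mol in electronic energy above the reactant at its lowest located minimum at ωB97X-D/def2-SVP//B3LYP-D3(BJ)/def2-SVP in the gas phase. After that stands a barrier of 37.1 kcal/mol in electronic energy above the reactant at its lowest located minimum at ωB97X-D/def2-TZVP//B3LYP-D3(BJ)/def2-SVP in the gas phase. The remaining entry is a barrier of 39.3 kcal/mol in electronic energy above the reactant at its lowest located minimum at ωB97M-V/def2-TZVP//B3LYP-D3(BJ)/def2-SVP in the gas phase.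

And how do the two sides of the reaction compare? The step has a reaction energy in electronic energy between the separate, relaxed molecules of the two sides at B3LYP-D3(BJ)/def2-SVP in the gas phase that comes to -3.4 kcal/mol. Next comes a reaction energy in electronic energy between the separate, relaxed molecules of the two sides at ωB97X-D/def2-SVP//B3LYP-D3(BJ)/def2-SVP in the gas phase that comes to 0.1 kcal/mol. After that stands a reaction energy in electronic energy between the separate, relaxed molecules of the two sides at ωB97X-D/def2-TZVP//B3LYP-D3(BJ)/def2-SVP in the gas phase that comes to -6.2 kcal/mol. The remaining entry is a reaction energy in electronic energy between the separate, relaxed molecules of the two sides at ωB97M-V/def2-TZVP//B3LYP-D3(BJ)/def2-SVP in the gas phase that comes to -1.3 kcal/mol.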